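`O=c1o[cH:3][cH:2][cH:8][cH:6]1.CC/[CH:7]=[CH:9]\C>>CC[C@@H:7]1[C@H:6]2C(=O)O[C@H:3]([CH:2]=[CH:8]2)[C@@H:9]1C`

`O=c1o[cH:3][cH:2][cH:8][cH:6]1.C/[CH:9]=[CH:7]\CO>>C[C@@H:9]1[C@H:3]2OC(=O)[C@H:6]([CH:8]=[CH:2]2)[C@@H:7]1CO`

Read from left to right, both reactions drawn here are of one class: each is a Diels-Alder reaction of a 2-pyrone with an alkene.

The single change between the two structures is the group on C7: an ethyl group in the ethyl member, a hydroxymethyl group in the hydroxymethyl member. The rest of the drawing is common to both. The pyrone is a six-membered ring of five carbons and one oxygen, with a carbonyl group on the carbon next to that oxygen. In this ring C3 is bonded to the ring oxygen and C6 to the carbonyl carbon, and the chain C3, C2, C8, C6 makes up the diene. The alkene has its double bond at C7-C9, with a methyl group on C9 and the varied group on C7. In both members two bonds form, C6-C7 and C3-C9, and no bond breaks. C7-C9 drops to a single bond, as do C2-C3 and C6-C8, while C8-C2 rises to a double bond. The varied group thus stands directly on a reacting atom, C7, one end of the new bond C6-C7. Each product is a bridged bicyclic lactone: a carbon ring through C3, C2, C8, C6, C7 and C9 holds the double bond C8-C2, and the ester unit of the pyrone spans C3 and C6.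

The numbers compared are barriers at B3LYP-D3(BJ)/def2-SVP in the gas phase; both kinds of energy are computed on one set of geometries, optimised at B3LYP-D3(BJ)/def2-SVP, with the harmonic frequencies from there; both members' barriers are counted from the separated molecules; no lower barrier is named where the two lie within 1.0 kcal/mol; zero-point-corrected means that the zero-point energy of the harmonic vibrations is added to the electronic energy.

In electronic energy the barrier is 16.3 kcal/mol for the ethyl member and 15.0 kcal/mol for the hydroxymethyl member: the two lie 1.3 kcal/mol apart, and the hydroxymethyl member has the lower barrier.

For the ethyl member the barrier in the zero-point-corrected energy is 17.8 kcal/mol, for the hydroxymethyl member it is 16.4 kcal/mol; between the two lies a gap of 1.4 kcal/mol, the hydroxymethyl member being the lower.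

With the change of the kind of energy the ethyl member's barrier moves by +1.5 kcal/mol and the hydroxymethyl member's by +1.4 kcal/mol; the hydroxymethyl member's barrier less the ethyl member's makes a gap of -1.3 kcal/mol before the change and of -1.4 kcal/mol after, a move of 0.1 kcal/mol.

Among 178 counted pairs that 125 reactions of the class form, barriers move by 1.5 kcal/mol in the median, gaps by 0.1 kcal/mol, each taken without its sign; in eight of ten pairs the gap moves by 0.2 kcal/mol at most; 128 of the pairs have a gap that is called in electronic energy: in the zero-point-corrected energy the order is kept in 126 of these, turned round in none and too close to call in 2; the count takes in this pair too.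

Where a further pair of the class comes in, carry the gap over from electronic energy to the zero-point-corrected energy unchanged and allow 0.2 kcal/mol, which covers eight cases of ten; the barriers themselves move at least twice as far: 1.5 kcal/mol in the median against 0.1 kcal/mol; how true the harmonic treatment is lies outside these numbers.

This pair's gap moves by 0.1 kcal/mol, within the allowance of 0.2 kcal/mol; and the order stands: the lower barrier is the hydroxymethyl member's in electronic energy and in the zero-point-corrected energy.

How often such an estimate holds was counted on some computed cases of the class; for further cases it may hold less often.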